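Question: for the reaction `CC/[N:7]=[O+:8]/[CH2-:2].O[CH2:9]O>>CC[NH:7][O:8][CH2:2][CH:9](O)O`, follow the changing bonds along the computed path, locate the transition state and give the barrier.

Answer. The bonds to be made are C9-C2 and N7-H9, and the bond to be broken is C9-H9. The first reactant, `CC/[N:7]=[O+:8]/[CH2-:2]`, carries a formal negative charge on the methylene carbon C2 and a formal positive charge on O8, which is drawn with a double bond to N7; an ethyl group stands on N7. The second reactant, `O[CH2:9]O`, is a carbon, C9, that bears two hydroxyl groups and two hydrogens, one of them H9. In the product, `CC[NH:7][O:8][CH2:2][CH:9](O)O`, the former H9 stands on N7, and C9 is joined to C2, so that the chain runs from N7 through O8 and C2 to C9. One atom, C9, gives up its hydrogen and takes a carbon partner in the same step, and the two atoms that receive, N7 and C2, are the two ends of a three-atom unit.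

Three things are open. Where do the atoms stand at the reactant end of the path, and at what energy? Where on the path does the transition state lie, and how high is it? And of the two new bonds, which has come further at that point?

Two conventions are needed for what comes next. On the energies: unless something else is named, an energy here is an electronic energy at B3LYP-D3(BJ)/def2-SVP in the gas phase, and a barrier is counted from the complex of the two partners. On the electronic measures: the bond orders are of Wiberg's kind, in the IAO basis and the charges are IAO charges.

Start at the reactant end and look at the distance from H9 to N7, the distance from C9 to C2, and the bond that still holds H9 on C9: at 3% of the stretch of the path in which the bonds change the electronic energy at B3LYP-D3(BJ)/def2-SVP in the gas phase is 7.6 kcal/mol above the complex of the two partners, with C9-C2 at 2.83 Å (bond order 0.03), N7-H9 at 1.86 Å (0.07), C9-H9 at 1.10 Å (0.86).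

The next thing to look for is the top of the profile. In the calculation, the transition state comes at 41% of the stretch of the path in which the bonds change, and judged by how far the bond changes have come, the transition state is central. The structure at that place can be read bond by bond: at 41% of the stretch of the path in which the bonds change the electronic energy at B3LYP-D3(BJ)/def2-SVP in the gas phase is 27.4 kcal/mol above the complex of the two partners, with C9-C2 at 2.46 Å (bond order 0.30), N7-H9 at 1.29 Å (0.47), C9-H9 at 1.39 Å (0.43). As for the two new bonds, at the transition state, C9-C2 is less advanced than N7-H9. As for the shape of the profile, the path has a single stage.

The height of the saddle point on the path's own surface is a barrier in electronic energy above the complex of the two partners at B3LYP-D3(BJ)/def2-SVP in the gas phase that comes to 27.4 kcal/mol. A single-point energy on the same geometries yields a barrier in electronic energy above the complex of the two partners at ωB97M-V/def2-TZVP//B3LYP-D3(BJ)/def2-SVP in the gas phase that comes to 26.5 kcal/mol.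

What remains is the product end. There the thing to look at is the carbon-carbon distance, beside the place of H9 between its old and its new partner: at 99% of the stretch of the path in which the bonds change the electronic energy at B3LYP-D3(BJ)/def2-SVP in the gas phase is 25.0 kcal/mol below the complex of the two partners, with C9-C2 at 1.83 Å (bond order 0.86), N7-H9 at 1.01 Å (0.88), C9-H9 at 1.99 Å (0.02).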